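The moving part in this series is a single bond between aromatic rings, and the whole motion is a turn of those rings about that bond. Both energies and geometries stem from a neural network potential, OrbMol v2.

In `c1ccc(-n2n[c:1]([CH3:3])[c:7](-[c:6]3[c:2]4ccccc4nc[cH:8]3)[cH:5]2)cc1` (case A), the bond C7-C6 links a five-membered ring holding adjacent nitrogen atoms, with a phenyl group on its outer nitrogen, to a quinoline unit, in which a benzene ring is fused to a pyridine ring. Of the four atoms beside the axis of case A, C1 bears a methyl group, C5 bears a hydrogen, C2 belongs to a fused ring and C8 bears a hydrogen.

In `C[c:14]1cc(NC(=O)c2cccc(C(F)(F)F)c2)c[cH:16][c:10]1-[n:12]1[c:9]2[cH:15]cnc(NC(=O)c3ccccc3)c2c[cH:13]1` (case B), the bond N12-C10 joins the nitrogen of a five-membered ring to a benzene ring. That five-membered ring is fused to a pyridine ring carrying a benzamide nitrogen, and the benzene ring holds, opposite C10, an amide leading to a phenyl ring with a trifluoromethyl group. Next to the axis of case B, C9 belongs to a fused ring, C13 bears a hydrogen, C14 bears a methyl group and C16 bears a hydrogen.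

In `Cc1cc([C@@H](C)NC(=O)c2[nH][cH:18][c:19](-[c:20]3[c:17]4[cH:23]cc(C(F)(F)F)nc4[nH][cH:24]3)[c:22]2C)no1` (case C), the bond C20-C19 connects a five-membered ring, fused to a pyridine ring with a trifluoromethyl group, to a second five-membered ring. Each of these five-membered rings contains a nitrogen bearing hydrogen, and the unfused ring also carries an amide whose nitrogen leads to a stereocentre with a methyl group and a methyl-substituted isoxazole ring. Next to the axis of case C, C17 belongs to a fused ring, C24 bears a hydrogen, C22 bears a methyl group and C18 bears a hydrogen.

Each shows a biaryl-type turn through the plane. How do the barriers to this turn rank across the series? The answer begins with the pairing of atoms on each edge as the rings pass.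

At the saddle point C1 of case A faces C8 and C5 faces C2. The twist of one ring against the other of case A moves from about 50° through 0° at the saddle point to about 50°. On the edge where C1 of case A faces C8, the closest contact at the transition state is H3···H8 at 2.06 Å.

At the transition state C9 of case B faces C16 and C13 faces C14. The angle between the two ring planes of case B is about 75° at the start, 2° in the transition state and about 80° at the end. Where C9 of case B passes C16, the nearest approach is H15···H16 at 1.65 Å.

Going through the plane brings C17 of case C past C18 and C24 past C22. At the start the angle between the two ring planes of case C is about 35°, at the saddle point 1°, at the end about 40°. On the edge where C17 of case C faces C18, the closest contact at the saddle point is H23···H18 at 2.02 Å.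

The potential was built to copy ωB97M-V/def2-TZVPD. The remote amide groups and the phenyl group stay attached throughout, and every ring keeps its bonds. Gas-phase electronic energy is meant, measured from the starting minimum. The motion requires a climb of 7.0 kcal/mol to the saddle point for case A and a climb of 15.1 kcal/mol to the saddle point for case B. The computation returns a 1.6 kcal/mol barrier for case C. A single starting conformer stands behind each barrier. The end minus the start of case A is 0.0 kcal/mol, too little to call one the lower. End minus start of case B is 0.1 kcal/mol, too little to call one the lower. One saddle point was found per molecule, and others may exist. The end minus the start of case C comes to 0.3 kcal/mol, and the two count as level. Ranked by rising barrier: case C, case A, case B. The drawings carry distinct ring pairs on the axis: a five-membered ring with a quinoline unit in case A, a benzene ring with a fused bicycle in case B, and a pair of five-membered rings, one of them fused, in case C. These are different molecules, so a gap in barrier need not come from the axis alone.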